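I start from the drawing: `C[C:1](C)=[N+:3]([O-])[O-].C1CC1[CH:2]=[O:4]>>C[C:1](C)([N+:3](=O)[O-])[C@H:2](C1CC1)[O-:4]`. One bond has to form, C1-C2. No bond is drawn as breaking. C1-N3 drops to a single bond, C2-O4 drops to a single bond, and the bond from N3 to one of its oxygens rises to a double bond. O4 ends up with a negative charge. The step drawn here, read from left to right, is an addition of a nitronate to an aldehyde, the carbon-carbon step of the Henry reaction. Partner A is `C[C:1](C)=[N+:3]([O-])[O-]`, which bears C1 and N3, and partner B is `[O:4]=[CH:2]C1CC1`, which bears C2 and O4.

Now the groups. C1 carries two methyl groups and a double bond to N3. N3 has a positive charge and bears two oxygens, each drawn with a negative charge. C2 carries a hydrogen and a double bond to O4. Partner B also has a three-membered carbon ring. That ring stands on C2.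

I have three questions. Which partner gives electrons? How far has C1-C2 come at the transition state? How much of the double bonds C1-N3 and C2-O4 is left there?

I take the electrons first, and I begin with the frontier orbitals. The gap from the HOMO of partner B to the LUMO of partner A at B3LYP-D3(BJ)/ma-def2-SVP (with p functions on hydrogen), 7.7 eV, is larger than the gap from the HOMO of partner A to the LUMO of partner B at B3LYP-D3(BJ)/ma-def2-SVP (with p functions on hydrogen), 3.7 eV. Next I need charges and bond orders, and charges are IAO charges and bond orders are Wiberg bond orders in the IAO basis, at B3LYP-D3(BJ)/ma-def2-SVP (with p functions on hydrogen). Partner A has given up 0.50 e of charge at the transition state, and partner B has taken up 0.50 e of charge at the transition state. Partner A is my giver.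

Now I go to the saddle point itself. The optimised structure has a C1-C2 distance of 1.94 Å at the transition state. Against that stands a C1-C2 distance of 1.66 Å at the product end of the path. I turn to the bond orders. The structure carries a bond order of 0.52 for C1-C2 at the transition state, along with a bond order of 1.09 for C1-N3 and a bond order of 1.39 for C2-O4. C1-C2 stands at 64% of its change in bond order. That places the saddle point on the path: this is a late transition state.

Does anything stand between the two ends of the path? Along the path the bonds change in one stage.

Only now do I ask how high the climb is. Unless something else is named, an energy here is an electronic energy at M06-2X/def2-TZVP on geometries from B3LYP-D3(BJ)/ma-def2-SVP (with p functions on hydrogen) in a conductor-like polarizable continuum model of dimethyl sulfoxide and a barrier is counted from the complex of the two partners; the geometries were optimised in that medium too. The calculation gives a barrier of 8.9 kcal/mol at M06-2X/def2-TZVP//B3LYP-D3(BJ)/ma-def2-SVP (with p functions on hydrogen) in a conductor-like polarizable continuum model of dimethyl sulfoxide, in electronic energy, above the complex of the two partners.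

Where does the step end? The path closes with a reaction energy of 4.7 kcal/mol at M06-2X/def2-TZVP//B3LYP-D3(BJ)/ma-def2-SVP (with p functions on hydrogen) in a conductor-like polarizable continuum model of dimethyl sulfoxide, in electronic energy, between the minima at the two ends of the path.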